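The forecaster saw the two structures, the bonds that change, the level, the medium and what was asked; it saw no number of the calculation. The reaction as drawn is `[H]/N=[CH:9]\[CH:7]=[C:2](/N)O>>N=[C:9]=[CH:7][CH:2](N)O`. In the reactant H9 stands on C9, which also carries a double bond to nitrogen and a single bond to C7. C7 is doubly bonded to C2, and C2 bears an amino group and a hydroxy group. In the product the former H9 stands on C2, now a saturated carbon with the same amino and hydroxy groups, while nitrogen, C9 and C7 are joined by two cumulated double bonds. C2-H9 forms and C9-H9 breaks, C7-C9 rises to a double bond and C2-C7 drops to a single bond. H9 moves from one neighbour of C7 to the other.

The forecaster reasoned that the step would give up the conjugation of the reactant and build a cumulated unit. The forecaster concluded that the product should lie clearly above the reactant. The forecaster pictured a tight ring of the four atoms C2, C7, C9 and H9 for a suprafacial transfer. The forecaster argued that a shift of this kind would have no favourable orbital pathway. The energy cost of the product should push the barrier up further, and the forecaster expected a value somewhat above the middle of the range for forbidden shifts of this kind. Since the product was expected to lie above the reactant, the transition state should look like the product. C9-H9 should be appreciably stretched, and C2-H9 should be fairly short already. H9 should sit close to the midpoint but slightly nearer to C2. The forecaster judged the transition state to be late.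

Barriers are counted from the minimum at the reactant end of the path; unless something else is named they are given in electronic energy, in the gas phase, at ωB97M-V/def2-TZVP//B3LYP-D3(BJ)/def2-SVP. For the saddle point of this shift the calculation yields a barrier in electronic energy above the minimum at the reactant end of the path at ωB97M-V/def2-TZVP//B3LYP-D3(BJ)/def2-SVP in the gas phase that comes to 75.4 kcal/mol. The blind forecast of 68.0 kcal/mol for the barrier in electronic energy above the minimum at the reactant end of the path at ωB97M-V/def2-TZVP//B3LYP-D3(BJ)/def2-SVP in the gas phase lies 7.4 kcal/mol under the calculated value. The two ends of the path are separated by a reaction energy in electronic energy between the minima at the two ends of the path at ωB97M-V/def2-TZVP//B3LYP-D3(BJ)/def2-SVP in the gas phase that comes to 18.9 kcal/mol. The path has a single stage.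

The geometry of the moving hydrogen comes next. On the side of C9 the path runs from C9-H9 measuring 1.11 Å at the reactant end of the path to C9-H9 measuring 1.45 Å at the transition state. The forecast of 1.45 Å for C9-H9 is exactly the calculated value and counts as a hit. On the side of C2 the optimised saddle point has C2-H9 measuring 1.57 Å. The forecast of 1.42 Å for C2-H9 is 0.15 Å shorter than the calculated value. The path then ends with C2-H9 measuring 1.12 Å at the product end of the path.

Bond orders are Wiberg bond orders in the IAO basis and charges are IAO charges, at B3LYP-D3(BJ)/def2-SVP. The migrating hydrogen carries 0.10 e on H9 at the reactant end of the path and then -0.02 e on H9 at the transition state. Its two carbon partners are described by 0.04 e on C9 at the reactant end of the path and 0.16 e on C9 at the transition state, and by 0.35 e on C2 at the reactant end of the path and 0.36 e on C2 at the transition state. The bonds to H9 at the saddle point appear as C9-H9 with a bond order of 0.44 and C2-H9 with a bond order of 0.37. The carbon chain carries C7-C9 with a bond order of 1.54 and C2-C7 with a bond order of 1.07. C9-H9 has made 52% of its change in bond order, and C2-H9 has made 40% of its change in bond order. On average the two forming and breaking bonds stand at 46% of their change in bond order, and the calculation assigns a synchronicity of 0.87 at the transition state. The blind forecast that the transition state would be late does not hold: the transition state is central.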